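`COc1ccc([C@@H:5]2[CH2:2][C:6](C(F)(F)F)=[N:1]2)cc1>>COc1ccc(/[CH:5]=[N:1]/[C:6](C(F)(F)F)=[CH2:2])cc1`

`CO[C@H:5]1[CH2:2][C:6](C(F)(F)F)=[N:1]1>>CO/[CH:5]=[N:1]/[C:6](C(F)(F)F)=[CH2:2]`

Read from left to right, both reactions drawn here are of one class: each is a four-electron ring opening of a 1-azetine.

The single change between the two structures is the group on C5: the 4-methoxyphenyl member has a 4-methoxyphenyl group there, bonded through a ring carbon, and the methoxy member has a methoxy group, bonded through its oxygen. Each reactant is a four-membered ring of one nitrogen and three carbons, with one carbon-nitrogen double bond inside the ring. Going round the ring, same for both members: C5 bears one hydrogen and the varied group, C2 is a methylene carbon, C6 carries a trifluoromethyl group, and N1 has no substituent. As drawn, C6-N1 is the double bond; C2-C5, C2-C6 and N1-C5 are single.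

Bond changes, told once for both: C2-C5 breaks and no new bond forms. In the same step, C2-C6 rises to a double bond, N1-C5 rises to a double bond, and C6-N1 drops to a single bond. Note for later: the varied group stands directly on C5, one of the two atoms of the breaking bond.

Each product is an open chain running C2, C6, N1, C5. C2 is a methylene end, C6 keeps the trifluoromethyl group, and C5 keeps its hydrogen and the varied group.

Which barrier is the lower is said only for gaps over 1.0 kcal/mol; the two barriers have the same kind of zero: the reactant at its lowest located minimum; the geometries come from B3LYP-D3(BJ)/def2-SVP for both levels; every barrier below is an electronic energy in the gas phase.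

The 4-methoxyphenyl member's barrier stands at 24.4 kcal/mol and the methoxy member's at 21.5 kcal/mol at B3LYP-D3(BJ)/def2-SVP: the methoxy member has the lower barrier, by 2.9 kcal/mol.

At B3LYP-D3(BJ)/def2-TZVP, the 4-methoxyphenyl member has a barrier of 23.2 kcal/mol and the methoxy member one of 21.2 kcal/mol; the gap is 2.0 kcal/mol, and the lower barrier is the methoxy member's.

From B3LYP-D3(BJ)/def2-SVP to B3LYP-D3(BJ)/def2-TZVP the 4-methoxyphenyl member's barrier moves by -1.2 kcal/mol and the methoxy member's by -0.3 kcal/mol; with its sign, as the methoxy member's barrier less the 4-methoxyphenyl member's, the gap reads -2.9 kcal/mol and then -2.0 kcal/mol: a move of 0.9 kcal/mol.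

Over 399 counted pairs, made of 336 reactions of this class, the same change of level moves a barrier by 1.3 kcal/mol in the median and a pair's gap by 0.3 kcal/mol, sizes without sign; eight of ten gaps move by 1.0 kcal/mol or less; where the gap is called at B3LYP-D3(BJ)/def2-SVP, in 266 pairs, the order holds at B3LYP-D3(BJ)/def2-TZVP in 243, turns in none and is too close to call in 23; this pair is among those counted.

Should a further pair of this class come up, take the gap at B3LYP-D3(BJ)/def2-SVP as the estimate of the gap at B3LYP-D3(BJ)/def2-TZVP, usually to within 1.0 kcal/mol; against a gap's 0.3 kcal/mol, a barrier's own median move is 1.3 kcal/mol: twice as much or more; these numbers leave aside how near either level comes to the truth.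

For this pair the gap's move is 0.9 kcal/mol: within the 1.0 kcal/mol that covers eight cases of ten; the methoxy member has the lower barrier at B3LYP-D3(BJ)/def2-SVP and at B3LYP-D3(BJ)/def2-TZVP alike: the order holds.

How often such an estimate holds was counted on some computed cases of the class; for further cases it may hold less often.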